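The methoxy member: `C=CC[N+:9](=[CH2:6])[O-:3].CO/[CH:1]=[CH:5]/C>>C=CC[N:9]1[CH2:6][C@H:5](C)[C@@H:1](OC)[O:3]1`. The methyl member: `C=CC[N+:9](=[CH2:6])[O-:3].C/[CH:5]=[CH:1]/C>>C=CC[N:9]1[CH2:6][C@@H:5](C)[C@H:1](C)[O:3]1`. The pair shown is made of two reactions of a single class: from left to right as drawn, a 1,3-dipolar cycloaddition of a nitrone to an alkene each time.

Both reactions start from the same nitrone on the left-hand side: N9 carries a positive formal charge and an allyl group, is double-bonded to the methylene carbon C6, and is single-bonded to O3, which carries a negative formal charge. Its partner on the left-hand side is an open-chain alkene with a C5-C1 double bond and a methyl group on C5. The right-hand side of each reaction is one neutral molecule, with a ring of five atoms running N9, C6, C5, C1, O3 and back to N9. Two bonds form, C6-C5 and O3-C1. C6-N9 drops to a single bond, and C5-C1 drops to a single bond. The formal charges on N9 and O3 are gone. The one group that is changed stands on C1: in the methoxy member it is a methoxy group, attached through its oxygen, and in the methyl member it is a methyl group. On the left-hand side C1 is an alkene carbon; on the right-hand side it is a ring carbon bonded to O3 and C5. On both sides, then, the group stands directly on an atom whose bonds change.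

Reaction energies are ranked with their signs, the more negative being the lower, and not ranked at 1.0 kcal/mol or less apart; structures are not part of the comparison: reactants and products are those of B3LYP-D3(BJ)/def2-SVP, and so are the harmonic frequencies; only the kind of energy changes; level and medium stay B3LYP-D3(BJ)/def2-SVP and the gas phase; one definition serves both members: right-hand side less left-hand side, taken between the separate, relaxed molecules of the two sides; each free energy is that of ideal gases at 1 atm and 298.15 K; a product that is one molecule has less free motion than the two reactants had, and only the free energy counts that loss of entropy. In electronic energy the methoxy member shows a reaction energy of -36.6 kcal/mol, the methyl member one of -31.8 kcal/mol; the methoxy member's reaction energy is the lower of the two, by 4.8 kcal/mol. The methoxy member has a reaction energy of -18.8 kcal/mol in free energy, the methyl member one of -14.7 kcal/mol; the difference comes to 4.1 kcal/mol, and the lower value belongs to the methoxy member. The difference, the methyl member's reaction energy less the methoxy member's, is itself a reaction energy: that of a formal exchange, the methyl member's reaction run forwards and the methoxy member's run backwards. The shifts from electronic energy to free energy are +17.8 kcal/mol (the methoxy member) and +17.1 kcal/mol (the methyl member); with its sign, the difference is +4.8 kcal/mol before and +4.1 kcal/mol after the change, 0.7 kcal/mol apart. For 286 pairs from 353 reactions of the class, the median shift of a reaction energy is 17.5 kcal/mol in size, the median change of a difference 0.5 kcal/mol; eight in ten differences change by 1.0 kcal/mol or less; ranking is possible in electronic energy for 195 pairs: in free energy the ranking comes out the same in 174, opposite in none, too close to call in 21; this pair was itself counted. In the case of one more pair from this class, take the difference as it stands in electronic energy and use that value in free energy: eight pairs out of ten stay within 1.0 kcal/mol; the ranking is kept in 174 of 195 ranked pairs; one reaction energy alone shifts by 17.5 kcal/mol in the median, at least double the 0.5 kcal/mol of a difference; the counts compare one setting with the other and give no verdict on the harmonic treatment. Held against that rule, this pair's difference changes by 0.7 kcal/mol, within the rule's 1.0 kcal/mol; in electronic energy as in free energy, the lower reaction energy belongs to the methoxy member.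

How often such an estimate holds was counted on some computed cases of the class; for further cases it may hold less often.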